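`O=[C:3]=[C:8](Cl)Cl.COCC[C:7]#[CH:2]`

C3 stands between the oxygen and C8, with a double bond to each. C8 carries two chlorine atoms and has no other neighbour besides C3. In the other molecule, C2 is the end of a triple bond and bears one hydrogen. Its partner in that triple bond, C7, bears a chain of two methylene groups that ends in a methoxy group. The reaction as drawn is `O=[C:3]=[C:8](Cl)Cl.COCC[C:7]#[CH:2]>>COCC[C:7]1=[CH:2][C:8](Cl)(Cl)[C:3]1=O`.

As drawn, from left to right, this step is a [2+2] cycloaddition of a ketene with an alkyne to a cyclobutenone.

Which bonds change in the drawing? C8-C2 forms and C3-C7 forms, and these two new bonds close a ring of four carbon atoms. C8-C3 drops to a single bond. C7-C2 is drawn triple in the alkyne and double in the ring. The oxygen remains on C3, and both chlorine atoms remain on C8.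

Where do the geometries come from? The saddle point and the minima on both sides were optimised at B3LYP-D3(BJ)/def2-SVP, and every other level is a single point on those geometries.

How high is the barrier on the level of the optimisation? The level is B3LYP-D3(BJ)/def2-SVP in the gas phase, the energies are given in electronic energy and a barrier is counted from the separated molecules, unless something else is named. The calculation finds an 11.1 kcal/mol barrier at B3LYP-D3(BJ)/def2-SVP in the gas phase, in electronic energy, above the separated molecules.

What do the single points give for the same saddle point? The first of them yields a 20.8 kcal/mol barrier at B3LYP/def2-SVP//B3LYP-D3(BJ)/def2-SVP in the gas phase, in electronic energy, above the separated molecules. The second yields an 8.5 kcal/mol barrier at PBE0-D3(BJ)/def2-SVP//B3LYP-D3(BJ)/def2-SVP in the gas phase, in electronic energy, above the separated molecules. The third, with a different basis set, yields a 19.5 kcal/mol barrier at M06-2X/def2-TZVP//B3LYP-D3(BJ)/def2-SVP in the gas phase, in electronic energy, above the separated molecules.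

And what separates the two sides of the reaction, the starting molecules and the cyclobutenone? The optimised structures give a -58.5 kcal/mol reaction energy at B3LYP-D3(BJ)/def2-SVP in the gas phase, in electronic energy, between the separate, relaxed molecules of the two sides. Next comes a -51.9 kcal/mol reaction energy at B3LYP/def2-SVP//B3LYP-D3(BJ)/def2-SVP in the gas phase, in electronic energy, between the separate, relaxed molecules of the two sides. The third entry is a -67.4 kcal/mol reaction energy at PBE0-D3(BJ)/def2-SVP//B3LYP-D3(BJ)/def2-SVP in the gas phase, in electronic energy, between the separate, relaxed molecules of the two sides. The fourth is a -52.0 kcal/mol reaction energy at M06-2X/def2-TZVP//B3LYP-D3(BJ)/def2-SVP in the gas phase, in electronic energy, between the separate, relaxed molecules of the two sides.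

How far does each single-point barrier lie from the barrier of the optimisation level, and in which direction? For the first single point, set against B3LYP-D3(BJ)/def2-SVP, B3LYP/def2-SVP//B3LYP-D3(BJ)/def2-SVP raises the barrier, counted from the separated molecules, by 9.7 kcal/mol; both barriers are in electronic energy in the gas phase. For the second, set against B3LYP-D3(BJ)/def2-SVP, PBE0-D3(BJ)/def2-SVP//B3LYP-D3(BJ)/def2-SVP lowers the barrier, counted from the separated molecules, by 2.6 kcal/mol; both barriers are in electronic energy in the gas phase. For the third, set against B3LYP-D3(BJ)/def2-SVP, M06-2X/def2-TZVP//B3LYP-D3(BJ)/def2-SVP raises the barrier, counted from the separated molecules, by 8.4 kcal/mol; both barriers are in electronic energy in the gas phase.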